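`O=C(C(F)(F)F)[C:5]1=[CH:9][C@@H:8]2O[C@H:3]1[CH:6]=[CH:1]2`

The bonds that have to break are C8-C9 and C3-C5, and the two sides of the step are drawn in `O=C(C(F)(F)F)[C:5]1=[CH:9][C@@H:8]2O[C@H:3]1[CH:6]=[CH:1]2>>O=C(C(F)(F)F)[C:5]#[CH:9].o1[cH:8][cH:1][cH:6][cH:3]1`.

As drawn, from left to right, this step is a retro-Diels-Alder loss of an alkyne from a 7-oxanorbornadiene to a furan.

The left side holds one bicyclic molecule, `O=C([C:5]1=[CH:9][C@H:8]2[CH:1]=[CH:6][C@@H:3]1O2)C(F)(F)F`. Its six-membered carbon ring runs through C3, C5, C9, C8, C1 and C6, and a single oxygen atom bridges C3 and C8. These two bridgehead carbons are the two stereocentres of the molecule, and each carries one hydrogen. The ring holds two carbon-carbon double bonds, C5-C9 and C1-C6. C5 bears a trifluoroacetyl group, a carbonyl carbon that carries a trifluoromethyl group, and C9 bears one hydrogen. C5 is bonded to the bridgehead C3, and C9 to the bridgehead C8, and these are the two links that are gone on the right.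

The right side holds two molecules. One is the terminal alkyne `[CH:9]#[C:5]C(=O)C(F)(F)F`, built from C5, C9 and the group on C5. The other is furan, `[cH:6]1[cH:1][cH:8]o[cH:3]1`, a five-membered ring of the oxygen, C3, C6, C1 and C8, and neither product has a stereocentre. No bond appears between atoms that were unbonded on the left. Between atoms already joined, C5-C9 rises to a triple bond, C8-C1 and C6-C3 each rise to a double bond, and C1-C6 drops to a single bond.

Geometries, harmonic frequencies and energies are all computed at B3LYP-D3(BJ)/def2-SVP in the gas phase; in this class one molecule becomes two; the two reaction energies told here are taken between the separate, relaxed molecules of the two sides, as the product side's energy less the reactant side's; free energies are for ideal gases at 298.15 K, each species at 1 atm. This step's reaction energy is 20.6 kcal/mol in electronic energy and 3.9 kcal/mol in free energy: a correction of -16.7 kcal/mol. -14.2 kcal/mol is the entropy term by itself: splitting one molecule into two trades vibration for translation and rotation; beside the entropy term stands -2.5 kcal/mol of zero-point energy and thermal enthalpy. Across all classes, over 8,144 computed steps in which one molecule becomes two (none larger than 24 non-hydrogen atoms), the correction has a median of -15.1 kcal/mol, and four in five lie between -17.1 kcal/mol and -13.3 kcal/mol; for a similar step of a class not counted here: take 15.1 kcal/mol off its electronic reaction energy; margin 2.0 kcal/mol. That margin comes from the steps counted, most of which lose a small molecule, and does not hold for every class: many steps that split a molecule take off about 18 kcal/mol. Narrowed to this class (242 counted steps) the median correction is -15.6 kcal/mol and four in five fall between -17.3 kcal/mol and -14.8 kcal/mol; this step's own correction lies inside that range. On a further step of the class the estimate of the reaction energy in free energy is its electronic reaction energy less 15.6 kcal/mol, give or take 1.7 kcal/mol, as far as that range reaches from the median; a margin here is on the correction alone, not on the reaction energy's own accuracy. On this step the coarser rule gives 5.5 kcal/mol against 3.9 kcal/mol computed: 1.6 kcal/mol apart, inside the coarser rule's margin of 2.0 kcal/mol. The class's rule yields 20.6 kcal/mol less 15.6 kcal/mol, that is 5.0 kcal/mol, and leaves 1.1 kcal/mol to the computed 3.9 kcal/mol: inside the class's margin of 1.7 kcal/mol; here the class's rule comes nearer.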